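Reading the groups at the reacting atoms straight off the drawing: `C[C:8](/[CH:6]=[C:4](/C(=O)C(F)(F)F)[CH:2]=[CH2:5])=[C:1]=O>>C[C:8]1=[CH:6][C:4](C(=O)C(F)(F)F)=[CH:2][CH2:5][C:1]1=O`. As drawn, from left to right, this step is a six-electron ring closure of a dienylketene to a cyclohexa-2,4-dienone.

Left side: an open chain with the ketene at one end and a vinyl group at the other. C1 is the ketene carbon, double-bonded to its oxygen and to C8. C8 carries a methyl group and is singly bonded to C6, which bears one hydrogen. C4, double-bonded to C6, carries the trifluoroacetyl group and the vinyl group. In that vinyl group, C2 bears one hydrogen and C5 is the methylene end of the chain, with two hydrogens.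

Right side: a six-membered ring, with C1 as its ketone carbon and C5 as a methylene between C1 and C2. The methyl group next to the ketone carbon stands on C8, and the trifluoroacetyl group stands on C4, across the ring from C1.

One bond is new: C1-C5 forms, joining the two ends of the chain. Nothing breaks outright. C1-C8 drops to a single bond. C8-C6 rises to a double bond. C6-C4 drops to a single bond. C4-C2 rises to a double bond. C2-C5 drops to a single bond.

Electronic energies in the gas phase are used throughout; a reaction energy is the difference between the minima at the two ends of the path; only the level of the energy changes: the geometries are those of B3LYP-D3(BJ)/def2-SVP. The reaction energy of this step is -31.3 kcal/mol at B3LYP-D3(BJ)/def2-SVP, -28.6 kcal/mol at B3LYP-D3(BJ)/def2-TZVP: the reaction energy shifts by +2.7 kcal/mol. Among the 67 steps counted for this class, the shift has a median of +2.7 kcal/mol, eight of ten from +2.2 kcal/mol to +3.1 kcal/mol; among those counted, this step lies inside that span. For a further step in this class, the reaction energy at B3LYP-D3(BJ)/def2-TZVP is estimated as the one at B3LYP-D3(BJ)/def2-SVP plus 2.7 kcal/mol, allowing 0.5 kcal/mol, that span's farthest reach from its median; that margin is on the change of level alone. Worked on this step, -31.3 kcal/mol plus 2.7 kcal/mol makes -28.6 kcal/mol: the value at B3LYP-D3(BJ)/def2-TZVP, to the tenth.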